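Which groups sit on the reacting atoms? The step is drawn as `[F:5][C:2][Cl:1].C[SiH:7](C)c1cccc(Cl)c1>>C[Si:7](C)(c1cccc(Cl)c1)[C@@H:2]([F:5])[Cl:1]`. On the left stand two molecules. In the carbene `[F:5][C:2][Cl:1]`, the reacting carbon C2 bears two halogens, F5 and Cl1, and no hydrogen. In the silane `C[SiH:7](C)c1cccc(Cl)c1`, the silicon Si7 bears H7, two methyl groups and a chlorophenyl ring. The chlorine of that ring stands meta to the silicon; it carries no label and is a different atom from Cl1.

As drawn, from left to right, this step is an insertion of a singlet carbene into the Si-H bond of a hydrosilane.

What stands on the right? One molecule, `C[Si](C)(c1cccc(Cl)c1)[C@@H](F)Cl`, holds every atom of the two on the left. Its skeleton is a silane again, now with a carbon substituent at silicon in the place of the hydrogen.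

Which bonds are new, and which are gone? C2-Si7 is a new bond, joining the two molecules. C2-H7 is a new bond as well. Si7-H7 is lost. Two bonds form and one breaks, and all three meet at the same three atoms: C2, Si7 and H7.

What has become of C2? On the left it has two bonded neighbours; on the right it has four, all different: silicon, hydrogen, fluorine and chlorine. C2 is a stereocentre in the product, and it is drawn with one definite configuration.

The two reaction energies told here are taken between the separate, relaxed molecules of the two sides, as the product side's energy less the reactant side's; the class is one in which two molecules become one; a single level serves throughout, B3LYP-D3(BJ)/def2-SVP in the gas phase, for geometries and harmonic frequencies too; ideal gases, 1 atm for each species, 298.15 K: so the free energies are defined; the entropy term is the step's change of entropy times minus the temperature, and entropy that is lost gives that term a plus sign. This step's reaction energy is -75.6 kcal/mol in electronic energy and -58.2 kcal/mol in free energy: a correction of +17.4 kcal/mol. Two molecules end as one, so free motion has turned into vibration: the entropy term alone comes to +13.1 kcal/mol; the rest of the correction, +4.3 kcal/mol, is zero-point energy and thermal enthalpy. Class aside, over 30,148 computed steps in which two molecules become one, none larger than 28 non-hydrogen atoms, the middle one of the corrections is +18.1 kcal/mol; four in five stay between +16.0 kcal/mol and +19.8 kcal/mol; a step of an unknown class can go by the rule by the count of molecules: add 18.1 kcal/mol to its electronic reaction energy, with a margin of 2.1 kcal/mol. The margin is too narrow for some kinds of joining, though, whose correction is only about 15 kcal/mol. Taken by itself, this class has 41 counted steps with a median correction of +16.6 kcal/mol, and +15.4 kcal/mol to +18.3 kcal/mol holds four in five; this step lies inside that range. The class's rule gives a further step's reaction energy in free energy as its electronic reaction energy plus 16.6 kcal/mol, and its margin is 1.7 kcal/mol (how far that range reaches from its median: at least four in five of the counted steps stay within that margin); such a margin covers the correction alone and says nothing of how accurate either reaction energy is. Here the rule by the count of molecules yields -57.5 kcal/mol and the calculation -58.2 kcal/mol: a gap of 0.7 kcal/mol, inside that rule's margin of 2.1 kcal/mol. With the class known, -75.6 kcal/mol plus 16.6 kcal/mol comes to -59.0 kcal/mol, which leaves 0.8 kcal/mol to the computed -58.2 kcal/mol, inside the class's margin of 1.7 kcal/mol; here the rule by the count of molecules comes nearer.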